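Bonds to make and break in `C/[C:4](=[N:2]\C1CC1)[N-:5][N+:8]#[C:7]C#N>>C[c:4]1[n:2](C2CC2)[c:7](C#N)[n:8][n:5]1`: C7-N2 forms, and no bond breaks. Reading the left side along its chain, N2 carries the cyclopropyl group and is drawn double to C4. C4 carries the methyl group and is single to N5. N5 holds the formal negative charge and is single to N8, and N8 holds the formal positive charge and is drawn triple to C7, which carries the cyano group. So the two chain ends are N2 and C7, and joining them closes a ring. The product `C[c:4]1[n:5][n:8][c:7](C#N)[n:2]1C1CC1` has a five-membered ring. Written with alternating single and double bonds, that ring has C4-N2 as a single bond and N5-C4 as a double bond, and C7-N8 has gone from triple to double. Both formal charges are gone from the drawing of the product. The step drawn here, read from left to right, is a ring closure of an N-imidoyl nitrile imine to a 4H-1,2,4-triazole.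

Three things to pin down: how high is the saddle point, where does the count start, and how far does the number move between levels?

From here on, unless the sentence names something else, read every energy as electronic energy at ωB97M-V/def2-TZVP on geometries from B3LYP-D3(BJ)/def2-SVP in the gas phase and every barrier as measured from the reactant at its lowest located minimum. For this ring closure, the calculation has a barrier that comes to 4.1 kcal/mol in electronic energy above the reactant at its lowest located minimum at ωB97M-V/def2-TZVP//B3LYP-D3(BJ)/def2-SVP in the gas phase.

Now the starting point. One molecule goes in, so the count has no pair of separated partners to start from. The minimum at the reactant end of the path is a starting point of its own. Counted from it, the ring closure has a barrier that comes to 4.1 kcal/mol in electronic energy above the minimum at the reactant end of the path at ωB97M-V/def2-TZVP//B3LYP-D3(BJ)/def2-SVP in the gas phase.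

What do other levels give on the same geometries? Side by side, the barrier in electronic energy above the reactant at its lowest located minimum in the gas phase, always with the saddle point and the minima on both sides as optimised at B3LYP-D3(BJ)/def2-SVP, comes to 5.8 kcal/mol at B3LYP-D3(BJ)/def2-SVP, 5.3 kcal/mol at B3LYP-D3(BJ)/def2-TZVP, 5.4 kcal/mol at PBE0-D3(BJ)/def2-TZVP, 5.7 kcal/mol at ωB97X-D/def2-SVP and 4.1 kcal/mol at ωB97M-V/def2-TZVP.

Then the shifts against the geometry's own level, one sentence each, so I can find them again. Shift one: in electronic energy in the gas phase, the change from B3LYP-D3(BJ)/def2-SVP to B3LYP-D3(BJ)/def2-TZVP//B3LYP-D3(BJ)/def2-SVP moves the barrier, counted from the reactant at its lowest located minimum, by 0.5 kcal/mol: the two values count as about the same. Shift two: in electronic energy in the gas phase, the change from B3LYP-D3(BJ)/def2-SVP to PBE0-D3(BJ)/def2-TZVP//B3LYP-D3(BJ)/def2-SVP moves the barrier, counted from the reactant at its lowest located minimum, by 0.4 kcal/mol: the two values count as about the same. Shift three: in electronic energy in the gas phase, the change from B3LYP-D3(BJ)/def2-SVP to ωB97X-D/def2-SVP//B3LYP-D3(BJ)/def2-SVP moves the barrier, counted from the reactant at its lowest located minimum, by 0.1 kcal/mol: the two values count as about the same.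

Last, where the step leads.

The step has a reaction energy that comes to -52.6 kcal/mol in electronic energy between the minima at the two ends of the path at B3LYP-D3(BJ)/def2-SVP in the gas phase.

It also has a reaction energy that comes to -65.6 kcal/mol in electronic energy between the minima at the two ends of the path at ωB97M-V/def2-TZVP//B3LYP-D3(BJ)/def2-SVP in the gas phase.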